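Note to self, groups at the reacting atoms, read off `CS[C:9](=[S:3])[O:2][CH2:7][CH2:5]c1cccc(F)c1>>CS[C:9]([SH:3])=[O:2].Fc1cccc([CH:5]=[CH2:7])c1`. C9 bears a methylthio group, the doubly bonded sulfur S3 and the oxygen O2. O2 links C9 to the methylene carbon C7, and C7 joins C5. C5 is benzylic: it bears the meta-fluorophenyl ring, the hydrogen H5 and one further hydrogen. The fluorine stands on a ring carbon outside the reacting atoms, meta to the side chain.

As drawn, from left to right, this step is a Chugaev elimination.

One open-chain molecule goes in and two molecules come out. Walk along the chain from the hydrogen: H5, C5, C7, O2, C9, S3. Those are the reacting atoms, and S3 is the atom that receives H5. At the saddle point these six atoms form a ring. Two bonds break and one forms: H5-C5 breaks, C7-O2 breaks, H5-S3 forms. The remaining three changes are bonds that stay but change order. C5-C7 rises to a double bond, O2-C9 rises to a double bond, and C9-S3 drops to a single bond. The methylthio group and the aryl ring carry no changing bond.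

One product is `[CH2:7]=[CH:5]c1cccc(F)c1`, meta-fluorostyrene, where C5 now bears the aryl ring and one hydrogen, and C7 is a terminal methylene. The other is `CS[C:9]([SH:3])=[O:2]`, where C9 has a carbonyl oxygen in O2 and still bears the methylthio group, and S3 now bears the former H5.

B3LYP-D3(BJ)/def2-SVP, gas phase, for energies, geometries and harmonic frequencies alike; in this class one molecule passes through the saddle point, and both barriers count from the reactant at its lowest located minimum.

The energy that vibrations keep at absolute zero, the zero-point energy, differs between starting point and saddle point: that difference is added.

The barrier goes from 38.5 kcal/mol in electronic energy to 33.5 kcal/mol with zero-point energy: by -5.0 kcal/mol.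

In the 109 reactions counted for this class the median correction is -4.5 kcal/mol, four in five from -5.2 kcal/mol to -3.6 kcal/mol.

Taking 4.5 kcal/mol off the electronic barrier of each of these reactions gave the one with zero-point energy to within 0.9 kcal/mol in at least four cases in five: the margin to keep.

For this reaction the median correction gives 34.0 kcal/mol, the computed barrier 33.5 kcal/mol: a gap of 0.5 kcal/mol, inside the margin.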